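Bonds to settle in `O=[c:4]1[o:9][n:8][c:1](-[c:3]2ccc(-c3ccccc3)nc2)[o:5]1>>O=[C:4]=[O:9].c1ccc(-c2cc[c:3]([N:8]=[C:1]=[O:5])cn2)cc1`: C3-N8 forms, and C3-C1, N8-O9 and C4-O5 break. The reactant is a neutral five-membered heterocycle with a pyridine ring on it, and that pyridine ring carries a phenyl group. Going round the five-membered ring: C4, O9, N8, C1, O5, and back to C4. C4 is the ring's carbonyl carbon, carrying an exocyclic oxygen and flanked by the two ring oxygens, O9 and O5, each single-bonded to it. N8 is the only ring nitrogen, bonded to O9 on one side and joined by a double bond to C1 on the other. C1 carries O5 and the pyridine ring, which is attached through its carbon C3. The pyridine nitrogen is one carbon away from C3. The phenyl group stands on the pyridine carbon across the ring from C3, right next to the pyridine nitrogen. In the products the five-membered ring is gone; new are carbon dioxide, where O9-C4 rises to a double bond, and an isocyanate group on C3, where C1-O5 rises to a double bond.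

This reaction's class has a card (the numbers of one class's reactions, counted together), which rests on 50 reactions of our own computing; each is, as drawn, a loss of carbon dioxide from a dioxazolone to an isocyanate (the Lossen type); without exception they start from a 1,4,2-dioxazol-5-one whose position 3 bears a pyridin-3-yl ring with a group at its own position 6. A barrier counts from the minimum at the reactant end of the path; all energies are electronic, at ωB97M-V/def2-TZVP//B3LYP-D3(BJ)/def2-SVP in the gas phase. On the card the middle eight tenths of the barriers run from 44.1 kcal/mol to 45.0 kcal/mol, around a median of 44.5 kcal/mol. On its own members, one left out at a time, the card's estimate errs by 0.3 kcal/mol on the mean and stays within two kcal/mol for 100% of them. This reaction's own estimate, made without it, is 44.5 kcal/mol. For this reaction the calculation gives a barrier of 45.0 kcal/mol. This reaction's barrier falls at the upper edge of the span of eight of ten of the card's barriers, within 0.1 kcal/mol of that end. By 0.5 kcal/mol the estimate is too low: a miss larger than the card's mean error, 0.3 kcal/mol. At the saddle point, C3-N8 measures 2.13 Å to 2.16 Å in eight of ten of the card's reactions, 2.15 Å by the card's estimate and 2.14 Å in the calculation; C3-C1 measures 1.52 Å to 1.53 Å in eight of ten of the card's reactions, 1.52 Å by the card's estimate and 1.52 Å in the calculation; N8-O9 measures 1.91 Å to 1.95 Å in eight of ten of the card's reactions, 1.93 Å by the card's estimate and 1.93 Å in the calculation; C4-O5 measures 2.06 Å to 2.20 Å in eight of ten of the card's reactions, 2.14 Å by the card's estimate and 2.10 Å in the calculation.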